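The two reactions differ in one group, and that group belongs to the alkyne. In `C#CCCOC` the methylene on the inner alkyne carbon carries a methoxymethyl group; in `C#CCc1ncco1` the same methylene carries an oxazol-2-yl group, joined through the ring carbon that stands between the ring oxygen and the ring nitrogen. The other reactant is the same in both: `[CH2:4]=[N+:2]([O-:9])CC`, with N2 bonded to C4 and to O9.

Drawn with labels, the methoxymethyl member reacts as `CC[N+:2](=[CH2:4])[O-:9].COCC[C:7]#[CH:5]>>CC[N:2]1[CH2:4][C:7](CCOC)=[CH:5][O:9]1` and the oxazol-2-yl member as `CC[N+:2](=[CH2:4])[O-:9].c1coc(C[C:7]#[CH:5])n1>>CC[N:2]1[CH2:4][C:7](Cc2ncco2)=[CH:5][O:9]1`. Read from the drawings, C4 bonds to the substituted alkyne carbon C7 and O9 bonds to the terminal carbon C5. Two bonds form, C4-C7 and O9-C5, and a ring of five atoms closes through N2, C4, C7, C5 and O9. C4-N2 drops to a single bond, and the C7-C5 triple bond becomes a double bond. Everything else near these atoms is shared: the ethyl group on N2, the hydrogen on C5 and the methylene on C7.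

The varied group is bonded to that methylene, and the methylene to C7. The change therefore sits further off than any atom next to a reacting one. Does it reach the barrier at all? If it does, does it reach C4-C7, formed at the carbon bearing the chain, or O9-C5, formed at the terminal carbon? And does it touch the point where the step ends?

The level is ωB97M-V/def2-TZVP//B3LYP-D3(BJ)/def2-SVP in the gas phase, the energies are given in electronic energy and a barrier is counted from the complex of the two partners, unless something else is named. For this pair of alkynes, from the methoxymethyl member to the oxazol-2-yl member the barrier in electronic energy above the complex of the two partners at ωB97M-V/def2-TZVP//B3LYP-D3(BJ)/def2-SVP in the gas phase goes down by 1.5 kcal/mol, from 20.9 kcal/mol to 19.4 kcal/mol.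

Now the transition states, each with its ring of five reacting atoms. Bond orders are Wiberg bond orders in the IAO basis, at B3LYP-D3(BJ)/def2-SVP. Along the path, the transition state is early in both members. The bond to ask about to begin with is C4-C7, at the carbon that carries the chain with the varied group. Then comes O9-C5. How long is each, how much of its change has each made, and how evenly do the two go? The two members are about the same in the C4-C7 distance, the O9-C5 distance, the mean share of their change in bond order that the two forming bonds have made and the synchronicity, all at the transition state.

Both paths end in the new ring, `CCN1CC(CCOC)=CO1` and `CCN1CC(Cc2ncco2)=CO1`, and the reaction energy in electronic energy between the minima at the two ends of the path at ωB97M-V/def2-TZVP//B3LYP-D3(BJ)/def2-SVP in the gas phase for the methoxymethyl member, -42.7 kcal/mol, and that for the oxazol-2-yl member, -43.6 kcal/mol, are about the same.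

A second pair of barriers remains. The methoxymethyl member has a 17.5 kcal/mol barrier in electronic energy above the complex of the two partners at B3LYP-D3(BJ)/def2-SVP in the gas phase for the methoxymethyl member. The oxazol-2-yl member has a 15.7 kcal/mol barrier in electronic energy above the complex of the two partners at B3LYP-D3(BJ)/def2-SVP in the gas phase for the oxazol-2-yl member.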